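`c1c(c(OC)c2c([c:7]1[C@@H:9]1[O:13][C@@H:5]([C@H:4]([C@@H:12]([C@H:3]1[OH:10])[OH:1])[F:6])[CH2:11][OH:2])[O:8]CC2)Cc1cc2c(OCCS2)cc1`

This molecule joins a dihydrobenzofuran and a benzoxathiine through a methylene bridge, and a saturated oxygen ring hangs from the dihydrobenzofuran by the single bond C7-C9. A methoxy group sits on the benzene ring of the dihydrobenzofuran, between the bridge and the carbon that carries the ring's methylene side.

`c1c(c(OC)c2c([c:7]1[C@@H:9]1[O:13][C@@H:5]([C@H:4]([C@@H:12]([C@H:3]1[OH:10])[OH:1])[F:6])[CH2:11][OH:2])[O:8]CC2)Cc1cc2c(OCCS2)cc1`

Both geometries and energies were obtained with a neural network potential named OrbMol v2.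

The part that moves is the ring C9-C3-C12-C4-C5-O13, while the aromatic portion rides along on C9.

What happens here is a tetrahydropyran ring passing out of its chair.

Going round that ring, C9 carries the aromatic carbon C7, C3 holds hydroxyl oxygen O10, C12 holds hydroxyl oxygen O1, C4 holds fluorine F6, and C5 holds the hydroxymethyl arm through C11. That arm ends in the hydroxyl hydrogen H2. Beside C7 on the benzene ring, the neighbouring carbon carries O8, the oxygen of the dihydrobenzofuran.

The drawing gives the connections and leaves the shape open. Which chair does the ring start from, and where do its groups stand? What shape does it go to? How deep is the pucker along the way? Does H2 reach O8? What does the motion cost, and where does it end?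

The potential stands in for ωB97M-V in def2-TZVPD.

The chair is the one in which C7 on C9 is equatorial, O10 on C3 is equatorial, O1 on C12 is equatorial, F6 on C4 is equatorial and C11 on C5 is equatorial. A chair stands at the start and a twist-boat at the end. The ring's puckering amplitude goes from 0.57 Å in the chair to 0.54 Å in the transition structure and to 0.69 Å in the twist-boat. H2···O8 passes from 4.5 Å in the chair to 2.7 Å at the transition state and to 2.1 Å in the twist-boat. H2 belongs to the arm on C5, and O8 lies across the C9-C7 link.

The measure is gas-phase electronic energy, from the starting minimum.

The path crosses a saddle point 6.8 kcal/mol above the start.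

The barrier rests on one initial conformer.

The end lies 4.3 kcal/mol above the start. The twist-boat sits behind a return barrier of 2.5 kcal/mol.

The other chair lies beyond this step and was left out.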